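Which bonds change in the step `C/[N:4]=[N+:3](/C)[O-:6].CO[C:5]#[CH:8]>>CO[C:5]1=[CH:8][N:4](C)[N:3](C)[O:6]1`, and how high is its barrier across the settings of the calculation?

The ring of atoms in which the bonds change has five members at the transition state: N4, N3, O6, C5 and C8. Three of them come from one reactant, `C/[N:4]=[N+:3](/C)[O-:6]`. There N3 carries a methyl group, the formal positive charge, a double bond to N4 and a single bond to O6, and O6 carries the formal negative charge. N4 carries the second methyl group. The other two atoms come from the second reactant, `[CH:8]#[C:5]OC`, a terminal alkyne: C8 carries the hydrogen, C5 carries the methoxy group, and a triple bond joins them.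

The chain N4, N3, O6 has two end atoms, N4 and O6, and the alkyne has two carbons to meet them. The product `CO[C:5]1=[CH:8][N:4](C)[N:3](C)[O:6]1` shows which end goes where: N4 is bonded to C8, and O6 is bonded to C5. So N4-C8 forms and O6-C5 forms, in the same step. N4-N3 drops to a single bond, and the triple bond C8-C5 ends as the double bond of the product. Counted around, the product is a ring of five atoms in the sequence O6, N3, N4, C8, C5, with C5 closing back to O6. The methoxy group stays on C5, the hydrogen stays on C8, and each nitrogen keeps its methyl group. The product carries no formal charge.

Each number in a solvent rests on single points at the gas-phase geometries, in electronic energy at B3LYP-D3(BJ)/def2-SVP, and is set against the gas phase; the barrier is counted from the complex of the two partners; up to 0.5 kcal/mol counts as about the same. The calculation finds a barrier of 28.4 kcal/mol in the gas phase for this step. With the conductor-like model, acetonitrile raises the barrier by 1.5 kcal/mol; toluene raises it by 0.9 kcal/mol. With SMD, acetonitrile raises the barrier by 1.0 kcal/mol; toluene raises it by 0.3 kcal/mol: the second counts as about the same as in the gas phase. Between the conductor-like model and SMD the barrier differs most for toluene: by 0.6 kcal/mol, SMD's being the lower. By charge is meant the IAO charge. The labelled atoms are the two nitrogens N3 and N4 and the oxygen O6 of `C/[N:4]=[N+:3](/C)[O-:6]` and the two alkyne carbons C5 and C8 of `[CH:8]#[C:5]OC`; at them N4-C8 and O6-C5 form, N4-N3 drops to a single bond, and C8-C5 goes from triple to double as drawn. At the transition state the labelled atoms bear 0.26 e less charge, signs aside, than at the reactant end of the path. Take 100 steps computed alike whose labelled atoms bear over 0.10 e less charge, signs aside, at the transition state: acetonitrile in the conductor-like model lowers the barrier in 31 of them, leaves it about the same in 36 and raises it in 33; this step is among the 33 with the higher barrier; in SMD acetonitrile raises this step's barrier.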